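What happens when these two molecules meet, and how high is the barrier?

Begin with the drawing: `[CH:5]#[N+:3][NH-:7].CCOC[C:1]#[CH:8]>>CCOC[c:1]1[nH:7][n:3][cH:5][cH:8]1`. Partner A is `[CH:5]#[N+:3][NH-:7]`, which bears N3, C5 and N7, and partner B is `[CH:8]#[C:1]COCC`, which bears C1 and C8. On partner B, C1 carries the ethoxymethyl group, whose oxygen stands one carbon away from C1, and C8 carries only a hydrogen. On partner A, N3 stands between C5 and N7, each of which carries a hydrogen. N3 bears the formal positive charge and N7 the formal negative charge.

As drawn, from left to right, this step is a 1,3-dipolar cycloaddition of a nitrile imine to an alkyne.

Two bonds form, C5-C8 and N7-C1, and they close a ring of five atoms in the product.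

What could one say from the structures alone? The forecaster reasoned that C8 was the open end of the alkyne, with the larger coefficient in its accepting orbital. It reasoned, probably mistakenly, that the donor orbital of partner A was concentrated on C5 (in a nitrile imine that orbital is usually at least as large on the end nitrogen, N7). From these two points one would expect C5-C8 to be the main interaction and to be further along than N7-C1 at the transition state. The C5-C8 distance there should be the shorter of the two, with N7-C1 noticeably longer. The forecaster judged nitrile imines to be reactive dipoles with small distortion penalties. It judged terminal alkynes to be moderately good partners, and it concluded that the barrier above the complex should be low.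

Now go to the transition state, where the reacting atoms form a ring of five atoms. The optimised structure has 2.30 Å for C5-C8 and 2.47 Å for N7-C1 at the transition state. The forecast of 2.20 Å for C5-C8 came out 0.10 Å too short, which counts as a hit. The forecast of 2.50 Å for N7-C1 came out 0.03 Å too long, which counts as a hit.

Next we need a scale for the bonds: the charges are IAO charges and the bond orders are of Wiberg's kind, in the IAO basis, at B3LYP-D3(BJ)/def2-SVP. On that scale, C5-C8 stands at 18% of its change in bond order at the transition state, and N7-C1 stands at 13% of its change in bond order. The bonds already present in the partners can be read the same way: the structure shows an N3-N7 bond order of 1.50, a C5-N3 bond order of 2.13 and a C8-C1 bond order of 2.63. Turning to the two forming bonds side by side, the blind forecast that C5-C8 would be further along than N7-C1 at the transition state has the numbers leaning in its favour: they put C5-C8 ahead, though not by enough on every measure for a firm call.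

Where on the path does this structure lie? This is an early transition state, and the path has a single stage.

That leaves your second question, the height of the climb. For the energies, the setting, unless another is named: electronic energy, ωB97M-V/def2-TZVP//B3LYP-D3(BJ)/def2-SVP, the gas phase, with a barrier measured from the complex of the two partners. The calculation gives a 10.5 kcal/mol barrier above the complex of the two partners, in electronic energy at ωB97M-V/def2-TZVP//B3LYP-D3(BJ)/def2-SVP in the gas phase. The blind forecast of 10.0 kcal/mol for the barrier in electronic energy above the complex of the two partners at ωB97M-V/def2-TZVP//B3LYP-D3(BJ)/def2-SVP in the gas phase came out 0.5 kcal/mol too low, which counts as a hit.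

And where does the step end? The ring closes with a reaction energy of -109.2 kcal/mol between the minima at the two ends of the path, in electronic energy at ωB97M-V/def2-TZVP//B3LYP-D3(BJ)/def2-SVP in the gas phase.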